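What could the forecaster see? It saw the structures, the bonds that change, the level and the medium. It saw no number from the calculation. I start where it started, with the drawing: `c1ccc([C:3]#[N+:9][CH2-:6])cc1.FC(F)(F)OC[C:4]#[CH:2]>>FC(F)(F)OC[C:4]1=[CH:2][CH2:6][N:9]=[C:3]1c1ccccc1`. The step drawn here, read from left to right, is a 1,3-dipolar cycloaddition of a nitrile ylide to an alkyne. Partner A is `[CH2-:6][N+:9]#[C:3]c1ccccc1`, which bears C3, C6 and N9, and partner B is `[CH:2]#[C:4]COC(F)(F)F`, which bears C2 and C4.

I read the atoms one by one. C3 carries the phenyl ring. N9 stands between C3 and C6, and C6 is the methylene end. C2 is the terminal alkyne carbon. C4 is the internal one, and it carries the methylene with the trifluoromethoxy group. Now the drawn change. C3-C4 forms. C6-C2 forms. The product holds a five-membered ring. I commit to that skeleton and go on to the forecast.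

The forecaster reasoned that partner A would have high-lying frontier orbitals and a strongly nucleophilic C6, though it was probably mistaken to take C6 for the nucleophilic end, which in such a nitrile ylide is usually the nitrile carbon, C3. It expected the trifluoromethoxymethyl group to draw electron density from the alkyne and lower its acceptor orbital. To the forecaster, C2 was the natural site for attack by C6. The forecaster judged the orbitals of the two partners to be well matched, and it guessed a figure for the barrier above the complex from that match. The forecaster reasoned that what it took for the nucleophilic end would lead. It expected C6-C2 to be clearly the more developed bond at the transition state, and it guessed a length for each forming bond with that in mind. The forecaster pictured a strongly exothermic ring closure with both forming bonds still long. It concluded that the transition state would be early.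

Now I turn to the calculation and take the energy first. What follows is enthalpy at ωB97M-V/def2-TZVP on geometries from B3LYP-D3(BJ)/def2-SVP in the gas phase wherever nothing else is named, with each barrier counted from the complex of the two partners. The path runs in one stage, with a single imaginary frequency of 321i cm-1 at the saddle point. The step carries a reaction energy in enthalpy between the minima at the two ends of the path at ωB97M-V/def2-TZVP//B3LYP-D3(BJ)/def2-SVP in the gas phase that comes to -90.1 kcal/mol. How high is the climb? With the saddle point and the minima on both sides kept as optimised at B3LYP-D3(BJ)/def2-SVP, the barrier in enthalpy above the complex of the two partners in the gas phase comes to 6.1 kcal/mol at B3LYP-D3(BJ)/def2-SVP, 6.5 kcal/mol at B3LYP-D3(BJ)/def2-TZVP, 8.4 kcal/mol at M06-2X/def2-TZVP, 8.3 kcal/mol at ωB97X-D/def2-SVP and 8.0 kcal/mol at ωB97M-V/def2-TZVP. The blind forecast of 7.5 kcal/mol for the barrier in enthalpy above the complex of the two partners at ωB97M-V/def2-TZVP//B3LYP-D3(BJ)/def2-SVP in the gas phase lies 0.5 kcal/mol under the calculated value and counts as a hit.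

Next I take the geometry of the saddle point, one forming bond at a time. The optimised structure has C3-C4 measuring 2.53 Å at the transition state. The forecast of 2.60 Å for C3-C4 is 0.07 Å longer than the calculated value and counts as a hit. The other forming bond appears as C6-C2 measuring 2.41 Å. The forecast of 2.25 Å for C6-C2 is 0.16 Å shorter than the calculated value. For scale I take the finished bonds: C3-C4 measuring 1.49 Å at the product end of the path and C6-C2 measuring 1.50 Å.

What does it cost to reach that geometry? The electronic distortion energy of partner A at B3LYP-D3(BJ)/def2-SVP in the gas phase, 9.0 kcal/mol, is larger than that of partner B, 6.2 kcal/mol. Set against this is an electronic interaction energy of -13.6 kcal/mol between the two distorted partners at the transition state at B3LYP-D3(BJ)/def2-SVP in the gas phase.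

I need one convention now: bond orders are Wiberg bond orders in the IAO basis and charges are IAO charges, at B3LYP-D3(BJ)/def2-SVP. Charge crosses between the partners: partner A has given up 0.13 e of charge at the transition state, and partner B has taken up 0.13 e of charge at the transition state. How far have the bonds come? The saddle point has a C3-C4 bond order of 0.18 at the transition state and a C6-C2 bond order of 0.22. C3-C4 has made 16% of its change in bond order, and C6-C2 has made 21% of its change in bond order. The two forming bonds have made 19% of their change in bond order on average, with a synchronicity of 0.87 at the transition state. Where does the saddle point stand on the path? The blind forecast that the transition state would be early holds: this is an early transition state.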